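In `O=[C:5]1[CH2:8][C:9](c2cc(F)cc(F)c2)=[CH:1][CH2:6][O:2]1>>O=[C:5]=[O:2].Fc1cc(F)cc([C:9](=[CH2:8])[CH:1]=[CH2:6])c1`, the bonds to be broken are C8-C5 and C6-O2, and every bond to be made is an added bond between atoms already joined: C8-C9, C1-C6 and O2-C5. As drawn, from left to right, this step is a retro-hetero-Diels-Alder loss of carbon dioxide from a 3,6-dihydro-2-pyranone to a diene. The reactant `O=[C:5]1[CH2:8][C:9](c2cc(F)cc(F)c2)=[CH:1][CH2:6][O:2]1` is a six-membered cyclic ester, whose ring runs from C5 through C8, C9, C1, C6 and O2 and back to C5. C5 is the carbonyl carbon: it bears the exocyclic oxygen atom and is bonded to the ring oxygen O2 and to the methylene carbon C8. C8 links C5 to C9. C9 carries a difluorophenyl group, with its two fluorine atoms meta to the point of attachment, and the ring's carbon-carbon double bond joins C9 to C1, which bears one hydrogen atom. C6 is a methylene carbon between C1 and O2. The difluorophenyl group is the one substituent on the ring apart from the carbonyl oxygen atom. C8-C5 breaks, and C6-O2 breaks in the same step, so the six-membered ring opens into two fragments. O2-C5 rises to a double bond, and C5 with its two oxygen atoms makes up carbon dioxide, `O=C=O`. In the four-carbon fragment, C8-C9 rises to a double bond, C1-C6 rises to a double bond, and C9-C1 drops to a single bond, which gives the diene `[CH2:6]=[CH:1][C:9](=[CH2:8])c1cc(F)cc(F)c1`. C8 and C6 are its terminal methylene carbons, and C9 keeps the difluorophenyl group. Both barriers count from the reactant at its lowest located minimum, at B3LYP-D3(BJ)/def2-SVP in the gas phase, with geometries and harmonic frequencies of that level; in this class one molecule passes through the saddle point. The energy that vibrations keep at absolute zero, the zero-point energy, differs between starting point and saddle point: that difference is added. 37.8 kcal/mol in electronic energy, 35.5 kcal/mol with zero-point energy: a correction of -2.3 kcal/mol. 491 reactions of the class are counted: their median correction is -2.5 kcal/mol, and four of five run from -2.8 kcal/mol to -2.1 kcal/mol. Among these reactions a correction of -2.5 kcal/mol brought the electronic barrier to the one with zero-point energy, within a margin of 0.4 kcal/mol, in at least four cases in five. What the median correction gives here, 35.3 kcal/mol, misses the computed 35.5 kcal/mol by 0.2 kcal/mol: inside the margin.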